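Notes to self, reading `CC(=O)c1cccc[c:8]1[O:3]/[C:9](C)=[N:2]/C>>CC(=O)c1cccc[c:8]1[N:2](C)[C:9](C)=[O:3]`: on the left, ring carbon C8 carries O3, the ring carbon next to C8 carries an acetyl group, and C9 and N2 each carry a methyl group.

The step drawn here, read from left to right, is a Chapman rearrangement.

The left-hand molecule is an aryl imidate, with O3 as the link between the benzene ring and C9, and with C9 double-bonded to N2. The right-hand molecule is a tertiary amide: N2 is its nitrogen, C9 its carbonyl carbon and O3 its carbonyl oxygen. Each side is a single neutral molecule, and both have the same atoms. The new bond on the product side is C8-N2, between the ring carbon and the nitrogen. The bond that is gone is C8-O3, between that ring carbon and the oxygen. In the same step, O3-C9 rises to a double bond and C9-N2 drops to a single bond. O3 is a bridging oxygen on the left and a terminal oxygen on the right. N2 has two carbon partners on the left and three on the right, and the new one is the ring carbon C8.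

The class is one in which one molecule becomes another; a single level serves throughout, B3LYP-D3(BJ)/def2-SVP in the gas phase, for geometries and harmonic frequencies too; each reaction energy is the difference between the reactant and the product, each at its lowest located minimum: what the product side has, less what the reactant side has. A correction of +0.7 kcal/mol leads from this step's reaction energy of -19.8 kcal/mol in electronic energy to -19.1 kcal/mol with zero-point energy. Every vibration keeps some energy even at absolute zero, its zero-point energy; the number of molecules stays the same, so no free motion is traded for vibration: the correction comes from vibrations that have grown stiffer or softer. Over all 14,077 computed steps in which one molecule becomes another, whatever their class, none larger than 26 non-hydrogen atoms, the median of the corrections is 0.0 kcal/mol and four in five fall between -0.9 kcal/mol and +1.8 kcal/mol; without a class to go by, the estimate is the electronic reaction energy itself, give or take 1.8 kcal/mol. The 151 steps counted for this class have their median correction at +0.6 kcal/mol, and four in five of the corrections lie between +0.3 kcal/mol and +0.8 kcal/mol; this step's own correction lies inside that range. The class's rule gives a further step's reaction energy with zero-point energy as its electronic reaction energy plus 0.6 kcal/mol, give or take 0.3 kcal/mol, that range's farthest reach from its median; neither margin says how accurate a reaction energy is at this level: each measures the spread of the correction. Worked on this step, the rule by the count of molecules keeps -19.8 kcal/mol; computed: -19.1 kcal/mol; 0.7 kcal/mol apart, inside the count's margin of 1.8 kcal/mol. The class's rule yields -19.8 kcal/mol plus 0.6 kcal/mol, that is -19.2 kcal/mol, and leaves 0.1 kcal/mol to the computed -19.1 kcal/mol: inside the class's margin of 0.3 kcal/mol; here the class's rule comes nearer.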